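The reactant `CC(C)(C)O[CH2:1]/[CH:5]=[CH:6]\[CH:7]=[CH2:4]` carries a tert-butoxy group on C1, a saturated carbon that also bears the hydrogen H1. C1 is joined to C5, and the chain runs on through C6 and C7 to the terminal methylene carbon C4, with double bonds drawn between C5 and C6 and between C7 and C4. In the product `CC(C)(C)O/[CH:1]=[CH:5]/[CH:6]=[CH:7]\[CH3:4]` the same hydrogen sits on C4, which has become a methyl carbon, and the oxygen-bearing C1 is now part of a double bond. As drawn, the bond H1-C1 breaks and the bond H1-C4 forms. C1-C5 rises to a double bond and C6-C7 rises to a double bond. C5-C6 drops to a single bond, and C7-C4 drops to a single bond.

A forecaster who saw only these structures reasoned as follows. The forecaster pictured a hydrogen bridging the two chain ends while the double bonds shift inward. It reasoned that the hydrogen would leave one carbon and arrive at the other in the same motion, so that the two bond changes should go together. No intermediate was expected, and the path should therefore run in a single stage through one transition state. The forecaster argued that the alkoxy oxygen should weaken the bond to the migrating hydrogen. It thought that the product, with the oxygen on a doubly bonded carbon of the diene, would be the more stable partner. From this the forecaster inferred that the transition state should lie toward the reactant side. The barrier was expected to be reduced by the oxygen and by the conjugation gained.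

Two conventions are needed to follow the path: the level is B3LYP-D3(BJ)/def2-SVP in the gas phase and the energies are given in electronic energy, unless something else is named; a barrier is counted from the minimum at the reactant end of the path, and the bond orders are of Wiberg's kind, in the IAO basis.

On the reactant side of the stretch, what there is to look at is where the hydrogen stands between its two carbons: at 26% of the stretch of the path in which the bonds change the electronic energy at B3LYP-D3(BJ)/def2-SVP in the gas phase is 17.9 kcal/mol above the minimum at the reactant end of the path, with H1-C4 at 1.79 Å (bond order 0.13), H1-C1 at 1.15 Å (0.79). The place to look next is the top of the profile. As for its location, the transition state comes at 50% of the stretch of the path in which the bonds change. At the saddle point the calculation finds a barrier in electronic energy above the minimum at the reactant end of the path at B3LYP-D3(BJ)/def2-SVP in the gas phase that comes to 26.7 kcal/mol. A single-point evaluation on the same geometry yields a barrier in electronic energy above the minimum at the reactant end of the path at ωB97M-V/def2-TZVP//B3LYP-D3(BJ)/def2-SVP in the gas phase that comes to 31.5 kcal/mol. Beyond the top the same two distances to H1 remain the quantities of interest, and at 74% of the stretch of the path in which the bonds change the electronic energy at B3LYP-D3(BJ)/def2-SVP in the gas phase is 15.9 kcal/mol above the minimum at the reactant end of the path, with H1-C4 at 1.16 Å (bond order 0.80), H1-C1 at 1.76 Å (0.13).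

The forecast can now be set against these results. On the height of the barrier, the blind forecast of 31.0 kcal/mol for the barrier in electronic energy above the minimum at the reactant end of the path at B3LYP-D3(BJ)/def2-SVP in the gas phase was 4.3 kcal/mol too high. The blind forecast that the transition state would be early does not hold: judged by how far the bond changes have come, the transition state is central. Regarding the form of the profile, the forecast that the path would run in one stage holds: the path runs in one stage. The sequence of the two bonds to H1: the forecast that the two bonds would change together along the path is left without a verdict here.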